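`COC[C:6](=[O:2])[N:3](C)[SiH:4](C)C`

A: Si4-O2 has to be made and Si4-N3 has to be broken in `COC[C:6](=[O:2])[N:3](C)[SiH:4](C)C>>COC/[C:6]([O:2][SiH:4](C)C)=[N:3]\C`.

B: Where do the labelled atoms stand in the reactant?

A: C6 is the carbonyl carbon, with a double bond to O2 and a single bond to N3. N3 is the amide nitrogen, and it carries Si4, C6 and a methyl group. Si4 carries one hydrogen and two methyl groups. C6 also carries the methoxymethyl chain.

B: Is a second molecule involved?

A: The drawing has one species on each side of the arrow. The silicon group leaves the nitrogen and ends up on the oxygen of the same molecule.

B: What does that do to the bonds at C6?

A: Count the bonds at the two atoms that trade the silicon. With Si4 gone, N3 holds its methyl group and C6, so N3-C6 rises to a double bond. With Si4 attached, O2 has two single bonds, so C6-O2 drops to a single bond.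

B: Does anything else change as drawn?

A: The four bonds named are all that change. Si4 keeps its hydrogen and both methyl groups, N3 keeps its methyl group, and C6 keeps the methoxymethyl chain.

B: And the product?

A: It is a silyl imidate. The carbonyl group is gone, the oxygen carries the silicon, and the double bond at C6 now goes to the nitrogen.

B: How high is the saddle point on the way there?

A: Energies are electronic, at B3LYP-D3(BJ)/def2-SVP; the barrier is counted from the minimum at the reactant end of the path; each number in a solvent rests on single points at the gas-phase geometries and is set against the gas phase; 0.5 kcal/mol or less counts as about the same.

B: Give me the number for the bare step.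

A: For the shift of silicon from N3 to O2, the calculation finds a barrier of 15.6 kcal/mol in the gas phase.

B: Acetonitrile raises the barrier by 0.2 kcal/mol in the conductor-like model and lowers it by 0.3 kcal/mol in SMD: both count as about the same as in the gas phase.

A: Toluene raises the barrier by 0.1 kcal/mol in the conductor-like model and lowers it by 0.1 kcal/mol in SMD: both count as about the same as in the gas phase.

B: Between the two solvents in the conductor-like model the barrier differs by 0.1 kcal/mol, which counts as about the same.

A: By charge is meant the IAO charge.

B: The labelled atoms are the carbonyl carbon C6, its oxygen O2, the amide nitrogen N3 and the silicon Si4, and at them Si4-O2 forms, Si4-N3 breaks, N3-C6 rises to a double bond and C6-O2 drops to a single bond.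

A: Signs aside, the labelled atoms bear about as much charge at the transition state as at the reactant end of the path. Of every 100 steps computed alike whose labelled atoms bear about as much charge, signs aside, at the transition state, acetonitrile in the conductor-like model lowers the barrier in 48, leaves it about the same in 35 and raises it in 17: this step is one of the 35 with about the same barrier; in SMD acetonitrile leaves this step's barrier about the same.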